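In `O=[N+]([O-])c1cccc([C@:6]23[CH:2]=[CH:4][C@H:3]([CH:8]=[CH:5]2)[CH2:7][CH2:1]3)c1>>O=[N+]([O-])c1cccc(-[c:6]2[cH:2][cH:4][cH:3][cH:8][cH:5]2)c1.[CH2:7]=[CH2:1]`, the bonds that have to break are C6-C1 and C3-C7; every bond drawn in the products links atoms already bonded in the reactant. The step drawn here, read from left to right, is a retro-Diels-Alder loss of an alkene from a bicyclooctadiene to an arene. The reactant has two bridgehead carbons, C6 and C3, linked by three two-carbon bridges: C2-C4, C8-C5 and C7-C1. C2-C4 and C8-C5 are drawn as double bonds, each of their carbons bearing one hydrogen, while C7 and C1 are methylene groups joined by a single bond. C6 carries the meta-nitrophenyl group, which gives it four carbon neighbours: C1, C2, C5 and the attached carbon of that aryl ring. C3 has C4, C8 and C7 as carbon neighbours and bears one hydrogen. The two-carbon unit of C7 and C1 leaves as ethene, in which C7-C1 rises to a double bond. The six-membered ring through C6, C2, C4, C3, C8 and C5 becomes the benzene ring of the other product, a meta-nitrobiphenyl with C6 as the carbon linked to the nitrophenyl ring. C6-C2, C6-C5, C4-C3 and C3-C8, single bonds in the reactant, gain double-bond character in that ring. C2-C4 and C8-C5 are ring bonds of the arene too. One level serves throughout, B3LYP-D3(BJ)/def2-SVP, and the energies are electronic; barriers are heights above the reactant at its lowest located minimum; a solvent model enters by single points alone, on the geometries optimised in the gas phase. The barrier of this step is 26.7 kcal/mol in the gas phase, 26.0 kcal/mol in a conductor-like polarizable continuum model of acetonitrile, and the shift is -0.7 kcal/mol. Looking at all 158 counted steps of this class, the median of the shifts is -0.7 kcal/mol, and -1.2 kcal/mol to -0.1 kcal/mol is the span of eight in ten; this step belongs to those counted and lies within that span. When a further step of the class is taken up, its barrier in the gas phase less 0.7 kcal/mol stands for the one in the conductor-like model of acetonitrile, the margin being 0.6 kcal/mol, the farthest that the span runs from its median; no error of a continuum model is in that margin, only the spread of the shift; more than half of the median shift is margin here (0.6 kcal/mol of 0.7 kcal/mol): the direction carries to a further step, the size much less so. Put to this step, the rule gives 26.7 kcal/mol less 0.7 kcal/mol, or 26.0 kcal/mol: to the tenth the barrier computed in the conductor-like model of acetonitrile; the barrier in the gas phase, left as it is, lies 0.7 kcal/mol from the value computed in the conductor-like model of acetonitrile. With the geometries unchanged, a better level, ωB97M-V/def2-TZVP, gives this step a gas-phase barrier of 34.1 kcal/mol.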